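Question: for the step `CO[C:5]1=[C:1](COC(C)=O)[CH2:4][S:8](=O)(=O)[CH2:9]1>>CO[C:5]([C:1](COC(C)=O)=[CH2:4])=[CH2:9].O=[S:8]=O`, which bonds change and how high is the barrier?

The ring of the reactant `CO[C:5]1=[C:1](COC(C)=O)[CH2:4][S:8](=O)(=O)[CH2:9]1` has five atoms: S8, C4, C1, C5 and C9. S8 carries two oxygens and is bonded to the methylene carbons C4 and C9. C4 is bonded to C1, which bears the acetoxymethyl group, and C9 is bonded to C5, which bears the methoxy group. C1 and C5 share the one carbon-carbon double bond of the ring. The two carbon-sulfur bonds therefore differ as drawn: C4 stands next to the carbon with the ester side chain, C9 next to the carbon with the methoxy oxygen.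

On the product side stand the diene `[CH2:4]=[C:1](COC(C)=O)[C:5](=[CH2:9])OC` and sulfur dioxide, `O=[S:8]=O`. S8 leaves with both of its oxygens, and the four carbons C4, C1, C5 and C9 remain as an open chain. C4-S8 breaks and C9-S8 breaks, in the same step. C4-C1 rises to a double bond, C5-C9 rises to a double bond, and C1-C5 drops to a single bond. The methoxy group stays on C5, the acetoxymethyl group stays on C1, and C4 and C9 become the two methylene ends of the diene.

No structure was relaxed in a solvent: each number there rests on single points at the gas-phase geometries and is set against the gas phase; energies are electronic, at B3LYP-D3(BJ)/def2-SVP, the barrier counted from the minimum at the reactant end of the path; 0.5 kcal/mol or less counts as about the same. For this loss of sulfur dioxide from the ring, the calculation gives a barrier of 13.9 kcal/mol in the gas phase. The saddle point of this step lies on the path from the ring to the diene and sulfur dioxide. For acetonitrile, the conductor-like model raises the barrier by 1.5 kcal/mol; SMD raises it by 1.7 kcal/mol. S8 bears its two oxygens at both ends of the path. For toluene, the conductor-like model raises the barrier by 1.0 kcal/mol; SMD raises it by 1.1 kcal/mol. The carbonyl of the ester group on the side chain takes no part in the bond changes of the step. Between the two solvents in the conductor-like model the barrier differs by 0.5 kcal/mol, which counts as about the same. Charges are IAO charges. The labelled atoms are the five ring atoms as drawn, S8, C4, C1, C5 and C9, and at them C4-S8 and C9-S8 break, C4-C1 and C5-C9 rise to double bonds, and C1-C5 drops to a single bond. At the transition state the labelled atoms bear 0.57 e less charge, signs aside, than at the reactant end of the path. In every 100 steps computed alike whose labelled atoms bear over 0.10 e less charge, signs aside, at the transition state, acetonitrile in the conductor-like model lowers the barrier in 31, raises it in 34 and leaves it about the same in 35: this step belongs to the 34 with the higher barrier; in SMD acetonitrile raises this step's barrier. B3LYP-D3(BJ)/def2-SVP puts this step's gas-phase barrier too low: on the same geometries ωB97M-V/def2-TZVP gives 28.0 kcal/mol.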